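`O=[S@@:6](c1ccc(OC(F)(F)F)cc1)[O:1][CH2:8][CH:2]=[CH2:5]`

On the left, the sulfur S6 carries three groups: a benzene ring with a trifluoromethoxy group para to the sulfur, an oxygen drawn double, and O1, drawn single, which links the sulfur to the allyl chain. That chain runs from the methylene carbon C8 on O1, through the alkene carbon C2 with its one hydrogen, to the methylene end C5, and it bears no further substituent. Drawn with its labels, the step is `O=[S@@:6](c1ccc(OC(F)(F)F)cc1)[O:1][CH2:8][CH:2]=[CH2:5]>>O=[S@:6](c1ccc(OC(F)(F)F)cc1)([CH2:5][CH:2]=[CH2:8])=[O:1]`. As drawn, from left to right, this step is a [2,3] rearrangement of an allyl sulfinate to an allyl sulfone.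

In the starting material, S6 has three neighbours and is drawn as a stereocentre. In the product, S6 has four neighbours: two oxygens drawn double, the benzene ring and the carbon C5. The new bond on the product side is C5-S6, which joins the sulfur to the carbon that was the methylene end of the alkene. The bond that is gone is C8-O1, which held the chain on oxygen. O1-S6, drawn single on the left, rises to a double bond. C5-C2 drops to a single bond, and C2-C8 rises to a double bond. C8 is the methylene end of the alkene on the right, and the chain hangs on sulfur by its opposite end, C5. S6, O1, C8, C2 and C5 are the reacting atoms, and at the transition state they form a ring of five atoms.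

Each reaction energy is taken between the reactant and the product, each at its lowest located minimum; one set of geometries, optimised at B3LYP-D3(BJ)/def2-SVP, serves both levels; electronic energies in the gas phase are used throughout. This step's reaction energy reads 1.3 kcal/mol at B3LYP-D3(BJ)/def2-SVP and -12.8 kcal/mol at B3LYP-D3(BJ)/def2-TZVP; the shift is -14.1 kcal/mol; the two levels give the reaction energy opposite signs. Over 97 counted steps of this class, the shift has a median of -14.5 kcal/mol, eight of ten from -15.4 kcal/mol to -13.2 kcal/mol; among those counted, this step lies inside that span. As to a further step of the class, take 14.5 kcal/mol off its reaction energy at B3LYP-D3(BJ)/def2-SVP to estimate the one at B3LYP-D3(BJ)/def2-TZVP, usually to within 1.3 kcal/mol, that span's farthest reach from its median; it is the shift's spread that the margin measures: how near either level comes to the true value is another matter. This step by the rule: 1.3 kcal/mol less 14.5 kcal/mol comes to -13.2 kcal/mol, against -12.8 kcal/mol at B3LYP-D3(BJ)/def2-TZVP, a gap of 0.4 kcal/mol, inside the margin.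

How often such an estimate holds was counted on some computed cases of the class; for further cases it may hold less often.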